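Which bonds change in `[cH:10]1[cH:6][n:7][n:9][cH:3][n:1]1.C1CC1[CH:2]=[CH2:8]>>C1CC1[C@H:2]1[C@H:3]2[N:9]=[N:7][C@H:6]([CH:10]=[N:1]2)[CH2:8]1`, and how far does its barrier move between two kinds of calculation?

The step drawn here, read from left to right, is a Diels-Alder reaction of an azine with an alkene.

Two bonds have to be made, C6-C8 and C3-C2, and no bond has to be broken; every other change is a change of bond order. The azine is a six-membered ring whose atoms run C10, C6, N7, N9, C3, N1 and back to C10. Three ring atoms are nitrogen, and the three carbons, C3, C6 and C10, each bear one hydrogen. The two reacting ring atoms are C3 and C6, with two ring atoms on either side between them: C3 is bonded to N9 and N1, and C6 is bonded to C10 and N7.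

The alkene has two carbons. C2 bears a cyclopropyl group and one hydrogen, and C8 is a methylene end with two hydrogens. So C8 is the carbon that joins C6, and C2 is the carbon that joins C3. The three carbons of the cyclopropyl group carry no labels, and that ring stands unchanged in the product.

C8-C2 drops to a single bond. In the azine ring, C6-N7, N9-C3, C10-C6 and C3-N1 each drop to a single bond, while N7-N9 and C10-N1 each rise to a double bond.

The product is bicyclic, with C3 and C6 as bridgeheads linked by three bridges of two atoms each. C3 now bears C2, N9, N1 and its hydrogen, and C6 bears C8, N7, C10 and its hydrogen.

Gas phase, electronic energies, barriers from the separated molecules; the geometries come from B3LYP-D3(BJ)/def2-SVP.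

Between M06-2X/def2-TZVP and ωB97M-V/def2-TZVP this step's barrier moves by +0.5 kcal/mol: from 19.3 kcal/mol to 19.8 kcal/mol.

Over 221 steps of the class, computed alike, that change has a median of +0.3 kcal/mol; its middle eight tenths run from -0.1 kcal/mol to +0.6 kcal/mol: this step lies inside that span.

The class's median move, +0.3 kcal/mol, is small: what counts on a next step of this class computed alike is the allowance: the barrier at M06-2X/def2-TZVP with the median added came within 0.4 kcal/mol of the barrier at ωB97M-V/def2-TZVP in eight of ten or more of these steps.

For this step the sum is 19.6 kcal/mol and the barrier at ωB97M-V/def2-TZVP 19.8 kcal/mol: 0.2 kcal/mol apart, within the allowance.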